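Take this reaction and read what sits on the reacting atoms: `C[CH2:2][C:4](=O)[N:1]=[N+:9]=[N-:7]>>C[CH2:2][N:1]=[C:4]=O.[N:9]#[N:7]`. On the left, C4 is a carbonyl carbon with three neighbours: its oxygen, C2 and N1. C2 is the methylene carbon of an ethyl group, so this group stands directly on the carbonyl carbon. N1 opens the azide chain, which runs on through N9 to N7, with a formal positive charge on N9 and a formal negative charge on N7. So you have an acyl azide: one carbonyl carbon with an ethyl group on one side and three nitrogens in a row on the other.

What stands on the right? Two molecules, an isocyanate and dinitrogen. Where is the ethyl group now? It stands on N1, and C4 has only two neighbours, N1 and its oxygen. N9 and N7 stand apart as a molecule of their own.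

Which bonds does that take? C2-C4 breaks and C2-N1 forms. N1-N9 breaks as well, so N1 still has two neighbours, with C2 in the place of N9. C4-N1 rises to a double bond, which leaves C4 with two double bonds, one to N1 and one to its oxygen. N9-N7, drawn double on the left, is the triple bond of dinitrogen on the right. The carbon-oxygen bond is drawn double on both sides, and the methyl end of the ethyl group carries through unchanged. Count them: two bonds break, one forms and two gain order, all in the same step.

How much energy does that step cost?

Energies are electronic, at B3LYP-D3(BJ)/def2-SVP; the barrier is counted from the minimum at the reactant end of the path; each number in a solvent rests on single points at the gas-phase geometries and is set against the gas phase; 0.5 kcal/mol or less counts as about the same. For the passage from the acyl azide to the isocyanate and dinitrogen, the calculation gives a barrier of 36.4 kcal/mol in the gas phase. With the conductor-like model, acetonitrile lowers the barrier by 1.2 kcal/mol; toluene lowers it by 0.7 kcal/mol. With SMD, acetonitrile lowers the barrier by 0.6 kcal/mol; toluene lowers it by 0.2 kcal/mol: the second counts as about the same as in the gas phase. The two continuum models part most for acetonitrile: SMD gives a barrier 0.6 kcal/mol higher than the conductor-like model. By charge is meant the IAO charge. The labelled atoms are C2 of the ethyl group, the carbonyl carbon C4 and the azide nitrogens N1, N9 and N7: at them C2-N1 forms, C2-C4 and N1-N9 break, C4-N1 rises to a double bond and N9-N7 becomes the triple bond of dinitrogen. The labelled atoms bear 0.42 e less charge, whatever its sign, at the transition state than at the reactant end of the path. Take 100 steps computed alike whose labelled atoms bear over 0.10 e less charge, signs aside, at the transition state: acetonitrile in the conductor-like model lowers the barrier in 31 of them, leaves it about the same in 36 and raises it in 33; this step is among the 31 with the lower barrier; in SMD acetonitrile lowers this step's barrier. This step's gas-phase barrier is better taken from ωB97M-V/def2-TZVP, which on the same geometries gives 27.8 kcal/mol.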